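`c1(nc2c([n:3]ccc2)n1CC(=O)N(C)CCC)-c1ccc(cc1)Cl.[CH2:5]([Br:6])C=C`

Two bonds are at stake, N3-C5 and C5-Br6, in the reaction we put on the board: `c1(nc2c([n:3]ccc2)n1CC(=O)N(C)CCC)-c1ccc(cc1)Cl.[CH2:5]([Br:6])C=C>>[CH2:5]([n+:3]1cccc2c1n(CC(=O)N(C)CCC)c(-c1ccc(Cl)cc1)n2)C=C.[Br-:6]`. N3-C5 forms between the ring nitrogen of the substrate and the methylene carbon of the allyl bromide, and C5-Br6 breaks, which leaves Br6 as bromide. The drawing shows an SN2 attack on an alkyl halide by the ring nitrogen of a pyridine-type heteroarene. The substrate offers N3, a ring nitrogen with two ring neighbours and no substituent. The chlorophenyl group and the amide side chain stand on the five-membered ring, and no bond of theirs changes. In the product N3 carries a formal positive charge and Br6 stands apart as the anion.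

How high is the barrier of this step? And when we say the barrier, what exactly do we mean: which kind of energy, and which zero?

Let us fix our terms on the board: the measure is gas-phase electronic energy, from the separated molecules, if nothing else is said. The origin of both geometries and energies is OrbMol v2 (a neural network potential). For this step the computation shows a barrier that comes to 20.2 kcal/mol above the isolated molecules, in electronic energy. One starting conformer stands behind the barrier.

Now we leave the bare electronic energy for the free energy. In the treatment of low modes after Grimme, each vibration's entropy lies between that of a harmonic oscillator and that of a free rotor, the softer vibrations lying closer to the rotor, while zero-point energy and enthalpy stay harmonic. On the scale of free energy (low modes after Grimme, 1 atm and 298 K), the barrier from the isolated molecules lies 14.8 kcal/mol higher than in electronic energy. On this count the step shows a barrier that comes to 35.0 kcal/mol above the isolated molecules, in free energy.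

Next, the zero. Two zeros are open to us for two partners. What becomes of the number when we move from one to the other? From the complex of both partners the electronic barrier is 8.9 kcal/mol higher than from the isolated molecules. Taken from that second zero, this step shows a barrier that comes to 29.1 kcal/mol above the complex of both partners, in electronic energy. In free energy, that zero gives a barrier that comes to 29.9 kcal/mol above the complex of both partners, in free energy. The potential aims to copy ωB97M-V/def2-TZVPD.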